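`[CH2:7]=[N+:2]=[N-:9].CC/[CH:3]=[CH:8]/C`

How far along its path does the saddle point of this step lie, how does that position go with the reaction energy, inside the class and from class to class, and does this step go with its class?

An ethyl group sits on C3 and a methyl group sits on C8 in the reaction `[CH2:7]=[N+:2]=[N-:9].CC/[CH:3]=[CH:8]/C>>CC[C@@H:3]1[N:9]=[N:2][CH2:7][C@H:8]1C`. In the alkene `CC/[CH:3]=[CH:8]/C`, these two alkyl groups stand trans across the double bond, and C3 and C8 each carry one hydrogen. The ethyl group is attached to C3 through its methylene carbon. The atoms next to C3 and C8 outside the double bond are all carbon or hydrogen, and the alkene has no heteroatom and no ring. Its partner is diazomethane, `[CH2:7]=[N+:2]=[N-:9]`, a chain of three heavy atoms. C7 is a methylene end with two hydrogens and no other group. It is joined to the central nitrogen N2, and N2 is joined to the terminal nitrogen N9. As drawn, N2 bears a formal positive charge and N9 a formal negative charge.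

The step drawn here, read from left to right, is a 1,3-dipolar cycloaddition of a diazo compound to an alkene.

Two bonds form, both between the two molecules. The new bond C7-C8 links the methylene carbon to the alkene carbon that bears the methyl group. The new bond N9-C3 links the terminal nitrogen to the alkene carbon that bears the ethyl group. C7-N2 drops to a single bond, and C8-C3 drops to a single bond. N2-N9 is drawn as a double bond on both sides of the arrow, and the product shows no formal charge on either nitrogen. The product `CC[C@@H:3]1[N:9]=[N:2][CH2:7][C@H:8]1C` is a cyclic azo compound whose ring has five members, running C3, N9, N2, C7, C8. In that ring, C3 carries the ethyl group and one hydrogen, C8 carries the methyl group and one hydrogen, and C7 carries two hydrogens. C3 and C8 are both drawn as stereocentres. At the saddle point the reacting atoms form a ring of five atoms: C7, C8, C3, N9 and N2.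

Energies are electronic, at B3LYP-D3(BJ)/def2-SVP in the gas phase, counted from the complex of the two partners; how far a bond has come means the share made of its change in Wiberg bond order between the path's two ends. The barrier comes to 19.0 kcal/mol, the reaction energy to -29.4 kcal/mol. The saddle point in numbers: C7-C8 2.24 Å (bond order 0.35) and N9-C3 2.30 Å (bond order 0.29). The 657 steps of its class, computed alike, have a median of 34% for how far the two forming bonds have come at the saddle point, and eight of ten lie between 27% and 39%; here it is 33% on the mean: this step lies inside that span. Up to a reaction energy of -23.3 kcal/mol, their median, these steps make up the more downhill half, with saddle points at a median of 32%; the other half at 37%: in this class the bonds have come less far at the saddle points of the more downhill steps; this step is of the more downhill half. Taken class by class, 87 classes computed alike: the classes' saddle points lie at a median of 27% in the third with the most downhill median reaction energies (-107.9 kcal/mol to -31.5 kcal/mol), 39% in the middle third, 51% in the third at the uphill end (-9.5 kcal/mol to +39.7 kcal/mol); this step's class, at -23.3 kcal/mol, belongs to the middle third; for related steps textbooks know this direction, the more downhill the earlier the saddle point, as the Hammond postulate. A next step of this step's class has 7 points to allow for around the class's median: eight of ten or more of its steps keep within that; less far the more downhill that next step is. At the more reliable ωB97M-V/def2-TZVP the median reaction energy for this step's class would be about -31 kcal/mol in place of -23.3 kcal/mol.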